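`C[N+:5](C)(C)[N-:3][C:4](=[O:2])[c:9]1ccc(C#N)cc1`

The bonds to be made and broken here are C9-N3, C9-C4 and N3-N5, and you can find each of them in the drawing: `C[N+:5](C)(C)[N-:3][C:4](=[O:2])[c:9]1ccc(C#N)cc1>>C[N:5](C)C.N#Cc1cc[c:9]([N:3]=[C:4]=[O:2])cc1`. As drawn, from left to right, this step is a Curtius-type rearrangement of an N-acyl aminimide, the carbon group passing from the acyl carbon to nitrogen as the tertiary amine leaves. What do you start from? You start from one overall neutral molecule, `C[N+:5](C)(C)[N-:3][C:4](=[O:2])[c:9]1ccc(C#N)cc1`, with opposite formal charges on two neighbouring nitrogens. N5 bears the formal plus charge and has four bonds: three to methyl groups and one to N3. N3 bears the formal minus charge and has two bonds, one to N5 and one to C4. What is C4? It is a carbonyl carbon, double-bonded to O2 and single-bonded to N3 and C9. C9 belongs to a six-membered benzene ring, and the ring carbon opposite C9 carries the cyano group. What has to happen at these atoms? C9-C4 breaks and C9-N3 forms, which moves the ring carbon from C4 to N3. N3-N5 breaks as well, and N5 departs with its three methyl groups as neutral trimethylamine, `CN(C)C`. The other product is the isocyanate `N#Cc1cc[c:9]([N:3]=[C:4]=[O:2])cc1`. In it, C9 bears N3, C4-N3 rises to a double bond, and C4 has two double bonds, one to N3 and one to O2. The two barriers are taken from the reactant at its lowest located minimum; one level serves throughout, B3LYP-D3(BJ)/def2-SVP in the gas phase, for geometries and harmonic frequencies too; in this class one molecule passes through the saddle point. The zero-point energy is the vibrational energy left at absolute zero; the saddle point's share less the starting point's is added to the electronic barrier. The correction of -4.1 kcal/mol carries this step's electronic barrier, 37.1 kcal/mol, to the barrier with zero-point energy, 33.0 kcal/mol. The corrections of 33 counted steps of the class have a median of -4.0 kcal/mol; four fifths lie from -4.2 kcal/mol to -3.9 kcal/mol; the step told here lies inside that range. Take 4.0 kcal/mol off a further step's electronic barrier to estimate its barrier with zero-point energy; of the class's counted steps at least four in five lay within the margin, 0.2 kcal/mol. Checked on this step itself: 33.1 kcal/mol from the rule, 33.0 kcal/mol from the calculation, a distance of 0.1 kcal/mol, inside the margin.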